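The bonds to make and break carry their atom labels in this drawing: `C[C:6](C)=[N+:2]=[N-:8].CS(=O)(=O)[C:1](C)=[CH2:5]>>CS(=O)(=O)[C@:1]1(C)[C:6](C)(C)[N:2]=[N:8][CH2:5]1`. Two bonds form, C6-C1 and N8-C5, and they tie the two ends of one molecule to the two ends of the other. The molecule with the nitrogens is a diazo compound, a chain of C6, N2 and N8 with a formal plus charge on N2 and a formal minus charge on N8. C6 carries two methyl groups. The partner is an alkene with a double bond between C1 and C5. C1 carries a methyl group and a methylsulfonyl group, and C5 is a methylene end with two hydrogens. C6-N2 drops to a single bond, and C1-C5 drops to a single bond. The product is an uncharged five-membered ring of C1, C6, N2, N8 and C5, in which C1 and C6 are bonded neighbours and C5 is a ring methylene bonded to N8.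

For this reaction's class there is a card (the numbers of one class's reactions, counted together), made from 30 reactions that we computed ourselves; as drawn, each is a 1,3-dipolar cycloaddition of a diazo compound to an alkene; all of them pair a diazo compound with 1,1-dicyanoethene, N-allylmaleimide, or a monosubstituted or 1,1-disubstituted alkene; where a reaction has more than one path, the card counts the one that bonds the substituted carbon of the alkene to the carbon end of the dipole. Measured from the separated molecules, every barrier here is an electronic energy at ωB97M-V/def2-TZVP//B3LYP-D3(BJ)/def2-SVP in the gas phase. The card's barriers: median 14.1 kcal/mol; eight in ten from 9.1 kcal/mol to 20.5 kcal/mol. The card's test on itself: each member is left out in turn and given the median of the others; the mean absolute error is 3.9 kcal/mol, and 30% of the estimates lie within two kcal/mol. The estimate for this reaction is 14.2 kcal/mol: the median of the members beside it. This reaction's barrier from the calculation itself is 7.0 kcal/mol. Of the card's barriers eight in ten fill a range, and this one lies under its lower end. By 7.2 kcal/mol the estimate is too high: a miss larger than the card's mean error, 3.9 kcal/mol. At the saddle point, C6-C1 spans 2.26 Å to 2.42 Å over the card's middle eight tenths, is estimated at 2.32 Å and calculated at 2.37 Å; N8-C5 spans 1.92 Å to 2.17 Å over the card's middle eight tenths, is estimated at 2.10 Å and calculated at 2.07 Å.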